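The forecaster's first thought on seeing the structures: which end of one molecule would meet which end of the other? I write the drawing down before anything else: `[CH:3]#[N+:1][NH-:4].COC(=O)C[C:8]#[CH:2]>>COC(=O)C[c:8]1[nH:4][n:1][cH:3][cH:2]1`.

The step drawn here, read from left to right, is a 1,3-dipolar cycloaddition of a nitrile imine to an alkyne.

Partner A is `[CH:3]#[N+:1][NH-:4]`, which bears N1, C3 and N4, and partner B is `[CH:2]#[C:8]CC(=O)OC`, which bears C2 and C8.

I read the drawing atom by atom. N1 stands between C3 and N4 in partner A. C2 and C8 share the triple bond of partner B. C8 carries a methylene, and that methylene carries the ester group. C2 carries only a hydrogen. Two bonds form, C3-C2 and N4-C8, so a five-membered ring closes.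

Now the forecaster's line, step by step. The forecaster reasoned that two pi bonds would be traded for two sigma bonds. It expected a strongly exothermic step, and it concluded that the saddle point should lie early on the path. Both forming bonds should still be long there. The forecaster thought the carbon end of partner A and the terminal carbon C2 would overlap best. It expected C3-C2 to be the shorter contact for that reason. N4-C8 should stay longer because of the substituent on C8 and the weaker engagement of the nitrogen terminus. The forecaster judged the cost of distorting the two partners into the cyclic geometry to be low. It expected the barrier above the complex of the partners to stay low as well.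

I turn to the calculation and begin with the shape of the path: the path has a single stage.

Next, the two contacts at the saddle point. The optimised structure has a C3-C2 distance of 2.36 Å at the transition state. The forecast of 2.20 Å for C3-C2 turned out 0.16 Å too short.

On the nitrogen side I find an N4-C8 distance of 2.36 Å. The forecast of 2.50 Å for N4-C8 turned out 0.14 Å too long, which counts as a hit.

Where do these contacts end up? The product end of the path has a C3-C2 distance of 1.42 Å at the product end of the path and an N4-C8 distance of 1.36 Å.

How far have the bonds come? I fix my terms: the bond orders are of Wiberg's kind, in the IAO basis and the charges are IAO charges, at B3LYP-D3(BJ)/def2-SVP. The two new bonds carry a bond order of 0.24 for C3-C2 at the transition state and a bond order of 0.21 for N4-C8. C3-C2 has covered 18% of the way to its product bond order, and N4-C8 has covered 16% of the way to its product bond order. On average the two forming bonds stand at 17% of their change in bond order. The blind forecast that the transition state would be early holds: the transition state is early.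

I check the balance between the two new bonds. C3-C2 and N4-C8 are about equally far along at the transition state, with a synchronicity of 0.95 at the transition state. The bonds already present in the partners carry a bond order of 1.50 for N1-N4 at the transition state, a bond order of 2.15 for C3-N1 and a bond order of 2.63 for C2-C8.

What about charge? At the saddle point, partner A has given up 0.05 e of charge at the transition state, and partner B has taken up 0.05 e of charge at the transition state.

Now the energy, and I commit to one convention: unless something else is named, barriers are counted from the complex of the two partners and given in free energy (harmonic, 1 atm), in the gas phase, at PBE0-D3(BJ)/def2-TZVP//B3LYP-D3(BJ)/def2-SVP. Across the frontier orbitals I read a gap of 6.6 eV from the HOMO of partner A to the LUMO of partner B at B3LYP-D3(BJ)/def2-SVP and a gap of 6.8 eV from the HOMO of partner B to the LUMO of partner A at B3LYP-D3(BJ)/def2-SVP. Between the two ends of the path stands a reaction energy of -102.8 kcal/mol in free energy (harmonic, 1 atm) between the minima at the two ends of the path at PBE0-D3(BJ)/def2-TZVP//B3LYP-D3(BJ)/def2-SVP in the gas phase.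

What does the bending cost? The electronic distortion energy of partner A at B3LYP-D3(BJ)/def2-SVP in the gas phase, 10.7 kcal/mol, is larger than that of partner B, 7.1 kcal/mol. Against that cost stands an electronic interaction energy of -15.1 kcal/mol between the two distorted partners at the transition state at B3LYP-D3(BJ)/def2-SVP in the gas phase.

How high is the climb itself? On the geometries optimised at B3LYP-D3(BJ)/def2-SVP, the saddle point's and those of the minima on both sides, the barrier in free energy (harmonic, 1 atm) above the complex of the two partners in the gas phase comes to 14.0 kcal/mol at B3LYP-D3(BJ)/def2-SVP, 12.8 kcal/mol at B3LYP-D3(BJ)/6-31G(d), 15.2 kcal/mol at M06-2X/6-311+G(d,p), 16.1 kcal/mol at M06-2X/def2-TZVP and 13.4 kcal/mol at PBE0-D3(BJ)/def2-TZVP. The blind forecast of 14.0 kcal/mol for the barrier in free energy (harmonic, 1 atm) above the complex of the two partners at PBE0-D3(BJ)/def2-TZVP//B3LYP-D3(BJ)/def2-SVP in the gas phase turned out 0.6 kcal/mol too high, which counts as a hit. On the same geometries the more reliable ωB97M-V/def2-TZVP puts this step's reaction energy about 3 kcal/mol higher than PBE0-D3(BJ)/def2-TZVP does, which would make it about -100 kcal/mol in free energy.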